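One reactant, two ways to take it apart, and nothing granted until a number stands behind it. The reactant is `C[C:9](C)([CH:3]=O)[CH2:6][OH:8]`: a quaternary carbon, C9, that carries two methyl groups, a formyl group at C3 and a hydroxymethyl group at C6. In both channels the bond C9-C3 breaks and the formyl carbon is found in a separate small molecule. What differs is the atom that C3 takes with it from the hydroxymethyl arm.

Channel 1 is written `C[C:9](C)([CH:3]=O)[CH2:6]O>>C[C:9](C)=[CH:6]O.O=[CH2:3]`. Here C6-H6 breaks and C3-H6 forms, and the products are the enol `CC(C)=CO` and formaldehyde `C=O`. Channel 2 is written `C[C:9](C)([CH:3]=O)[CH2:6][OH:8]>>C[C:9](C)=[CH2:6].O=[CH:3][OH:8]`. Here C6-O8 breaks and C3-O8 forms, the whole hydroxyl group is handed to C3, and the products are isobutene `[CH2:6]=[C:9](C)C` and formic acid `O=CO`. In both drawings C9-C6 rises to a double bond. In both, the reacting atoms at the saddle point form a ring of four atoms.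

What has to be known? How far has each bond changed at each saddle point? How evenly do the bonds share that change? Where does the charge sit? How high is each barrier?

A word on the yardstick comes before any such answer: bond orders are Wiberg bond orders in the IAO basis and charges are IAO charges, at B3LYP-D3(BJ)/def2-SVP on the data set's geometries.

Take channel 1. Three bonds form or break, and the common bond C9-C3 is the one to hold the others against. Against the new bond to hydrogen, C3-H6 is further along than C9-C3 at the transition state of channel 1. Against the breaking one, at the transition state of channel 1, C6-H6 is further along than C9-C3. As an overall measure, on average the three forming and breaking bonds stand at 58% of their change in bond order at the transition state of channel 1. The four ring atoms carry a charge of 0.04 e on H6, a charge of 0.17 e on C6 and a charge of -0.02 e on C9. The formyl carbon has a charge of 0.11 e on C3.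

Now channel 2, with the same questions. For the two bonds of the migrating oxygen, C6-O8 and C3-O8 are about equally far along at the transition state of channel 2. For the common bond, at the transition state of channel 2, C9-C3 is less advanced than C6-O8. The overall measure: on average the three forming and breaking bonds stand at 54% of their change in bond order at the transition state of channel 2. The calculation places a charge of 0.34 e on C3 and a charge of -0.53 e on O8. The two carbons of the coming double bond hold a charge of -0.05 e on C9 and a charge of -0.06 e on C6.

Side by side, what separates the two saddle points? On position, the transition state is central in both channels. On the mean change, the mean share of their change in bond order that the three forming and breaking bonds have made at the transition state of channel 1, 58%, and that at the transition state of channel 2, 54%, are about the same. On evenness among the bonds, the synchronicity at the transition state of channel 1, 0.73, is smaller than that at the transition state of channel 2, 0.92.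

Energies need a convention before they mean anything: barriers are counted from the reactant as the data set optimised it on its own; unless something else is named they are given in electronic energy, in the gas phase, at B3LYP-D3/TZVP. The energies are the RGD1 data set's own, at B3LYP-D3/TZVP; the set assigned each saddle point to its reaction with a trained classifier and reports no path followed from any of them at a DFT level; bond orders and charges are ours, at B3LYP-D3(BJ)/def2-SVP on the data set's geometries.

What do the two product sides come to? In the computed energies, the reaction energy in electronic energy at B3LYP-D3/TZVP in the gas phase (between the molecules of the two sides, each as the data set optimised it on its own) on channel 2, 6.6 kcal/mol, is lower than that on channel 1, 27.7 kcal/mol.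

And the barriers? The computed result is that going from channel 1 to channel 2 lowers the barrier in electronic energy at B3LYP-D3/TZVP in the gas phase (above the reactant as the data set optimised it on its own) by 9.0 kcal/mol, from 68.7 kcal/mol to 59.7 kcal/mol.

What does that say about the outcome? No winner is named among these channels: the data set holds further channels from this reactant that are not told here.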